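What exactly is meant by the barrier of the step `CO[C:5]1=[N:2][C@@H:8](c2ccncc2)[CH2:1]1>>CO[C:5](/[N:2]=[CH:8]\c1ccncc1)=[CH2:1]`, when I see several numbers quoted for it?

Let us begin with the bonds. C1-C8 breaks. C1-C5 rises to a double bond, N2-C8 rises to a double bond, and C5-N2 drops to a single bond. Now look at the structures as drawn. The reactant holds a four-membered ring with a methoxy group on one ring carbon and a pyridine ring on another. The product is an open chain with a methylene end. As drawn, from left to right, this step is a four-electron ring opening of a 1-azetine.

You can ask several things of this one saddle point. How high does it stand? From which point is the height counted? How far does the number move when the method changes? And where does the step end up?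

Take the height. We need a convention for the count: barriers are counted from the reactant at its lowest located minimum; unless something else is named they are given in electronic energy, in the gas phase, at ωB97M-V/def2-TZVP//B3LYP-D3(BJ)/def2-SVP. For this step the calculation gives a barrier of 42.3 kcal/mol in electronic energy above the reactant at its lowest located minimum at ωB97M-V/def2-TZVP//B3LYP-D3(BJ)/def2-SVP in the gas phase.

Next comes the starting point. Your molecule reacts alone, with no partner to separate from it. A second count of the same saddle point comes out as a barrier of 42.3 kcal/mol in electronic energy above the minimum at the reactant end of the path at ωB97M-V/def2-TZVP//B3LYP-D3(BJ)/def2-SVP in the gas phase.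

Now hold the geometries fixed and change the method. With the saddle point and the minima on both sides kept as optimised at B3LYP-D3(BJ)/def2-SVP, the barrier in electronic energy above the reactant at its lowest located minimum in the gas phase comes to 36.6 kcal/mol at B3LYP-D3(BJ)/def2-SVP, 38.4 kcal/mol at B3LYP/6-31G(d), 41.7 kcal/mol at M06-2X/def2-TZVP and 42.3 kcal/mol at ωB97M-V/def2-TZVP. Two of these can also be set against the geometry's own level. Going from B3LYP-D3(BJ)/def2-SVP to B3LYP/6-31G(d)//B3LYP-D3(BJ)/def2-SVP, in electronic energy in the gas phase, raises the barrier, counted from the reactant at its lowest located minimum, by 1.8 kcal/mol. In the same way, going from B3LYP-D3(BJ)/def2-SVP to M06-2X/def2-TZVP//B3LYP-D3(BJ)/def2-SVP, in electronic energy in the gas phase, raises the barrier, counted from the reactant at its lowest located minimum, by 5.1 kcal/mol.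

That leaves the end of the step. The calculation reports a reaction energy of 6.2 kcal/mol in electronic energy between the minima at the two ends of the path at B3LYP-D3(BJ)/def2-SVP in the gas phase. The step shows a reaction energy of 11.9 kcal/mol in electronic energy between the minima at the two ends of the path at ωB97M-V/def2-TZVP//B3LYP-D3(BJ)/def2-SVP in the gas phase.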